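Look first at what stays the same: every bond, the fused ring pair, and the benzene ring on the ring nitrogen with its trifluoromethyl group.

`[C:9](=[O:4])([c:7]1n(c2ncccc2[n:5]1)-c1cccc(C(F)(F)F)c1)[N:8]([CH2:2][CH2:10][OH:1])[CH2:3]C`

What moves here? The motion is a turn about the bond from carbon to nitrogen of a tertiary amide. The bond in question is C9-N8, with O4 on the carbon, and on the nitrogen the ethyl arm through C3 and the hydroxyethyl arm through C2, which ends in O1-H1. A neural network potential named OrbMol v2 yielded both energies and geometries.

A forecast came first, from a forecaster given a note on the starting form, the drawing and the kind of step, and no number. It took the loss of overlap between the N8 lone pair and the carbonyl at C9 as the thing that set the barrier, and it read the electron-poor fused ring as a good pull on C9, though the bulky aryl group on the neighbouring ring nitrogen pushed the amide out of the ring plane and left that ring little share in the conjugation. Crowding in the planar amide, and the absence of any surroundings to favour its polar form, pointed to a barrier a little below that of simple dialkyl amides. The hydroxyl then came in: at the start the hydroxyethyl arm lay beside the ring and donated to N5, and that contact had to stretch or break during the turn, with O4 or N8 perhaps recovering part of the loss. That added a little to the estimate. For the saddle point it pictured N8 turning pyramidal and the bond to C9 stretching well beyond its starting length, held there by the electron-poor acyl group.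

How tall is the climb? Barriers start from the starting minimum, in gas-phase electronic energy. The step crosses a barrier of 14.6 kcal/mol. The path was traced from one starting conformer. The end lies at 0.3 kcal/mol against the start, which counts as level. For the barrier the forecast was 15.5 kcal/mol, 0.9 kcal/mol too high. OrbMol v2 imitates ωB97M-V/def2-TZVPD.

Which arm sits beside O4? The side of O4 is held by C3 at the outset and by C2 at the finish. At the top the torsion O4-C9-N8-C3 comes to 62°; it is about 5° at the outset and about 170° at the finish. The torsion angle O4-C9-N8-C2 passes from about 175° at the outset to -67° at the top and to about 5° at the finish. At the top C3 and C2 straddle the carbonyl plane and lean toward O4.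

What of the bond itself? C9-N8 is 1.35 Å at the outset, 1.42 Å at the top and 1.36 Å at the finish. The guess for the axis at the transition state, 1.45 Å, lay 0.03 Å too long. The total of the bond angles around N8 moves from 359° through about 335° at the top to 359°. At the top C9-O4 comes to 1.20 Å; it is 1.22 Å at the outset and 1.22 Å at the finish.

And the hydroxyl? The contact H1···N5 goes from 2.1 Å through 2.1 Å at the top to 4.1 Å. It breaks only after the top, so the guess that its loss would add to the barrier did not hold in this calculation. The group joined through C2-C10 turns as well. At the outset the torsion angle N8-C2-C10-O1 is about 135°, at the top 64°, at the finish about 60°. A turn about C9-C7 comes with the motion. Only one of the two paths over the top was computed.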